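Student: What happens in the step `C[N:2]([NH:7][N:6]=[O:8])[CH3:3]>>C[N-:2]/[NH+:7]=[N:6]\[O:8][CH3:3]`, and how high is the climb?

Tutor: Let us start with what the drawing shows. On the left, N2 carries two methyl groups, and C3 is the carbon of one of them. N2 is also bonded to N7, which bears a hydrogen. N7 is joined to N6, and N6 carries O8 in a nitroso group. On the right, C3 sits on O8. N2 keeps its other methyl group and has a negative formal charge, while N7 has a positive formal charge. Two bonds at C3 are at stake: C3-O8 forms and C3-N2 breaks. N6-O8 drops to a single bond, and N6-N7 rises to a double bond.

From these structures one would expect a demanding step. The forecaster reasoned that the separated charges of a zwitterion would be costly. It expected a transition state that would resemble the product and lie late along the path. The forecaster judged the nitroso oxygen a weak nucleophile and N2 a poor leaving group. It expected both to push the barrier up. The forecaster argued that a free methyl ion would make no sense at this carbon. It concluded that the two bonds at C3 would change together in one concerted motion, which would give one stage and one transition state.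

Now we can walk along the path. What follows is electronic energy at B3LYP-D3(BJ)/def2-SVP in the gas phase wherever nothing else is named, with each barrier counted from the minimum at the reactant end of the path. Bond orders are Wiberg bond orders in the IAO basis.

Look at C3, placed between N2 and O8: 51% into the stretch of the path in which the bonds change, the electronic energy at B3LYP-D3(BJ)/def2-SVP in the gas phase stands at 67.4 kcal/mol above the minimum at the reactant end of the path; C3-O8 is 2.06 Å long (bond order 0.38), C3-N2 is 2.25 Å long (0.49).

Where does the transition state lie? The transition state comes at 58% of the stretch of the path in which the bonds change. The blind forecast that the transition state would be late does not hold: judged by how far the bond changes have come, the transition state is central.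

How high is it? The climb to the transition state comes out as a barrier in electronic energy above the minimum at the reactant end of the path at B3LYP-D3(BJ)/def2-SVP in the gas phase that comes to 68.2 kcal/mol. Beside it stands a barrier in electronic energy above the minimum at the reactant end of the path at ωB97M-V/def2-TZVP//B3LYP-D3(BJ)/def2-SVP in the gas phase that comes to 72.9 kcal/mol. The blind forecast of 45.0 kcal/mol for the barrier in electronic energy above the minimum at the reactant end of the path at B3LYP-D3(BJ)/def2-SVP in the gas phase lies 23.2 kcal/mol under the calculated value.

For C3-N2 and C3-O8 the calculation marks one point each: C3-N2 reaches half of its change at 51% of the stretch of the path in which the bonds change, and C3-O8 reaches half of its change at 59% of that stretch.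

Do these two bonds change together or one after the other? The blind forecast that the two bonds would change together along the path has the numbers leaning against it: they put C3-N2 ahead, though not by enough on every measure for a firm call. The forecast that the path would run in one stage holds: along the path the bonds change in one stage.

Stay with C3 and its two partners, O8 and N2: 96% into the stretch of the path in which the bonds change, the electronic energy at B3LYP-D3(BJ)/def2-SVP in the gas phase stands at 47.7 kcal/mol above the minimum at the reactant end of the path; C3-O8 is 1.56 Å long (bond order 0.88), C3-N2 is 2.54 Å long (0.05).

The point at 96% of that stretch is not the path's end: its energy stands 24.1 kcal/mol above the minimum at the product end of the path. The step carries a 23.6 kcal/mol reaction energy in electronic energy between the minima at the two ends of the path at B3LYP-D3(BJ)/def2-SVP in the gas phase.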